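Let us begin with what the forecaster could see and what it could not. It had the drawn structures, the bonds that change, the level and the medium, and it had no number from the calculation. We take the same seat and start from the drawing. On the board stands the step: `CC(=O)[N-:3]/[N+:8](C)=[N:1]/C.C1COC([C:6]#[CH:9])O1>>CC(=O)[N:3]1[N:8](C)[N:1](C)[CH:9]=[C:6]1C1OCCO1`. The step drawn here, read from left to right, is a 1,3-dipolar cycloaddition of an azimine to an alkyne. Partner A is `C/[N:1]=[N+:8](\C)[N-:3]C(C)=O`, which bears N1, N3 and N8, and partner B is `[CH:9]#[C:6]C1OCCO1`, which bears C6 and C9.

We read the drawing first. The three nitrogens of partner A form a chain. N3 carries the acetyl group and the formal negative charge, N8 carries a methyl group and the formal positive charge, and N1 carries a methyl group. In partner B, C9 is the terminal carbon with its hydrogen, and C6 carries the acetal ring. Two bonds form, N1-C9 and N3-C6, and N1-N8 drops to a single bond. The product as drawn holds a five-membered ring of three nitrogens and two carbons with one carbon-carbon double bond.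

Now we follow the forecaster. The forecaster reasoned that the acetyl group would pull the lone pair of N3 into its carbonyl and leave that end the less nucleophilic one. It expected N3 to be the more encumbered end and to have to reach C6 past the acetal ring. The forecaster thought that N1 would offer a more available lone pair and approach the unhindered terminal carbon C9. On those lines N1-C9 should be the shorter bond at the transition state and N3-C6 should stay the longer one. For the energy, the forecaster reasoned that the acyl group would stabilise the dipole and raise the barrier somewhat. It judged that the alkyne would lack the ready distortion of an alkene. From these two points the forecaster inferred a figure for the barrier. The forecaster pictured both bonds still long and charge already on the move. The transition state should then sit midway between reactants and product.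

Let us turn to the calculation. The transition state has a single imaginary frequency of 346i cm-1, and the path runs in one stage. Its geometry comes first, with an N1-C9 distance of 2.03 Å at the transition state. The forecast of 2.15 Å for N1-C9 came out 0.12 Å too long, which counts as a hit. On the acetyl side of the ring we find an N3-C6 distance of 2.26 Å. The forecast of 2.40 Å for N3-C6 came out 0.14 Å too long, which counts as a hit. Closing the ring brings us to an N1-C9 distance of 1.39 Å at the product end of the path and an N3-C6 distance of 1.43 Å.

The frontier orbitals of the separate partners come next. Partner A offers the HOMO of partner A at -6.4 eV at B3LYP-D3(BJ)/def2-SVP and the LUMO of partner A at -2.1 eV at B3LYP-D3(BJ)/def2-SVP. Partner B offers the HOMO of partner B at -7.3 eV at B3LYP-D3(BJ)/def2-SVP and the LUMO of partner B at 0.6 eV at B3LYP-D3(BJ)/def2-SVP. Setting the two pairs across from each other, the gap from the HOMO of partner A to the LUMO of partner B at B3LYP-D3(BJ)/def2-SVP, 7.0 eV, is larger than the gap from the HOMO of partner B to the LUMO of partner A at B3LYP-D3(BJ)/def2-SVP, 5.2 eV.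

Now the height of the climb. For all the energies here, energies are given in free energy (harmonic, 1 M) at M06-2X/def2-TZVP//B3LYP-D3(BJ)/def2-SVP in the gas phase, unless something else is named, and a barrier is counted from the complex of the two partners. The calculation gives a barrier of 24.1 kcal/mol in free energy (harmonic, 1 M) above the complex of the two partners at M06-2X/def2-TZVP//B3LYP-D3(BJ)/def2-SVP in the gas phase. The blind forecast of 22.0 kcal/mol for the barrier in free energy (harmonic, 1 M) above the complex of the two partners at M06-2X/def2-TZVP//B3LYP-D3(BJ)/def2-SVP in the gas phase came out 2.1 kcal/mol too low. Beyond the summit the energy account closes with a reaction energy in free energy (harmonic, 1 M) between the minima at the two ends of the path at M06-2X/def2-TZVP//B3LYP-D3(BJ)/def2-SVP in the gas phase that comes to -41.5 kcal/mol.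

What remains is the look of the transition state. Before we read any bond, the bond orders are of Wiberg's kind, in the IAO basis and the charges are IAO charges, at B3LYP-D3(BJ)/def2-SVP. The ring-closing atoms show N1-C9 with a bond order of 0.39 at the transition state and N3-C6 with a bond order of 0.27. Within the partners we have N1-N8 with a bond order of 1.35 and C9-C6 with a bond order of 2.46. In the motion across the barrier, N1-C9 makes up 71% of the stretching of the two forming bonds in the imaginary mode, while N3-C6 makes up 29% of the stretching of the two forming bonds in the imaginary mode. The structure carries a synchronicity of 0.88 at the transition state. N1-C9 stands at 34% of its change in bond order at the transition state, and N3-C6 stands at 27% of its change in bond order. The two forming bonds have made 30% of their change in bond order on average. The blind forecast that the transition state would be central does not hold: this is an early transition state.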